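The forecaster pictured a cycloaddition in which a four-carbon stretch of one ring meets the two carbons of a triple bond. The drawn structures show the parts. Partner A is `O=c1o[cH:2][cH:8][cH:5][c:4]1Cl`, which bears C2, C4, C5 and C8, and partner B is `[CH:1]#[C:7]C(C)(C)C`, which bears C1 and C7. In partner A a six-membered ring holds one ring oxygen and one carbonyl carbon. C4 bears the chlorine and is joined to that carbonyl carbon. C2 bears a hydrogen and is joined to the ring oxygen. C5 and C8 lie between these two ends. In partner B the tert-butyl group stands on C7 and a hydrogen stands on C1. The product is a bicycle in which the ester group remains as a bridge. C4-C1 forms and C2-C7 forms. C5-C8 rises to a double bond. C4-C5 drops to a single bond, and C8-C2 drops to a single bond. The triple bond of partner B is drawn as a double bond in the product.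

On the two lengths the forecaster reasoned from the groups at the four reacting carbons. It reasoned that the size of the tert-butyl group on C7 would keep C2-C7 the longer of the two new contacts at the saddle point. The forecaster thought that C1 should approach freely and should carry the greater share of the accepting orbital of partner B. The forecaster judged that the chlorine would make C4 poorer in electrons yet more polarizable. C4-C1 was therefore expected to be the shorter and more developed contact.

On the barrier the forecaster argued that engaging the conjugated lactone would cost delocalization energy. It reasoned that partner B should offer a poor orbital match, since its only substituent would be a weak alkyl donor. The forecaster assumed that a triple bond would demand more distortion than a double bond. From these three costs it expected a high climb for a reaction of this type.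

On the place of the saddle point the forecaster thought that a large release of energy would come only with a subsequent loss of carbon dioxide. That loss is no part of this step as drawn. The forecaster concluded that the saddle point should lie in the middle of the path.

The optimised saddle point, identified by a single imaginary frequency of 485i cm-1, has C4-C1 at 2.25 Å at the transition state. For this contact, the forecast of 2.17 Å for C4-C1 is 0.08 Å shorter than the calculated value and counts as a hit. The other new contact appears as C2-C7 at 2.20 Å. The forecast of 2.38 Å for C2-C7 is 0.18 Å longer than the calculated value. At the far side the calculation places C4-C1 at 1.53 Å at the product end of the path and C2-C7 at 1.53 Å.

Energies need a convention: barriers are counted from the complex of the two partners; unless something else is named they are given in electronic energy, in the gas phase, at ωB97X-D/def2-SVP//B3LYP-D3(BJ)/def2-SVP. Reaching the saddle point costs a 27.7 kcal/mol barrier in electronic energy above the complex of the two partners at ωB97X-D/def2-SVP//B3LYP-D3(BJ)/def2-SVP in the gas phase. On the height, the blind forecast of 27.0 kcal/mol for the barrier in electronic energy above the complex of the two partners at ωB97X-D/def2-SVP//B3LYP-D3(BJ)/def2-SVP in the gas phase lies 0.7 kcal/mol under the calculated value and counts as a hit. The step as a whole comes with a reaction energy of -37.0 kcal/mol in electronic energy between the minima at the two ends of the path at ωB97X-D/def2-SVP//B3LYP-D3(BJ)/def2-SVP in the gas phase. At this level the step itself, with no loss of carbon dioxide, releases more energy than the forecaster expected.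

How far the bonds have changed is read from bond orders, for which charges are IAO charges and bond orders are Wiberg bond orders in the IAO basis, at B3LYP-D3(BJ)/def2-SVP. C4-C1 has made 32% of its change in bond order at the transition state, and C2-C7 has made 36% of its change in bond order. On average the two forming bonds stand at 34% of their change in bond order. The analysis also assigns a synchronicity of 0.94 at the transition state. As to where the saddle point lies on the path, the blind forecast that the transition state would be central does not hold: this is an early transition state.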